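`CO[C:2]1=[N:4][C@H:1](OC(C)=O)[CH2:7]1`

The case opens at the reactant end of the path with a four-membered ring that carries two oxygen-linked substituents. Its ring atoms, in order around the ring, are C1, N4, C2 and C7, and the step as drawn, with these labels, is `CO[C:2]1=[N:4][C@H:1](OC(C)=O)[CH2:7]1>>CO[C:2](/[N:4]=[CH:1]/OC(C)=O)=[CH2:7]`. In the reactant, C2 bears the methoxy group and a double bond to N4. C1 bears the acetoxy group and one hydrogen, and C7 is the methylene that links C1 to C2.

The right-hand side of the drawing holds an open chain. C7-C1 breaks, C7-C2 rises to a double bond, N4-C1 rises to a double bond, and C2-N4 drops to a single bond. One bond breaks, none forms, and the other three change order. C2 keeps its methoxy group and C1 its acetoxy group, while C7 becomes a methylene end. Both sides hold the same atoms, and neither carries a formal charge.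

The step drawn here, read from left to right, is a four-electron ring opening of a 1-azetine.

The drawings fix the two ends and leave everything between them open. How high is the path between the ring and the chain? Where does its transition state lie among the bond changes? How long is the breaking bond at that point? Does anything intervene between the two ends? And where does the product end lie relative to the reactant end?

The level is B3LYP-D3(BJ)/def2-SVP in the gas phase and the energies are given in electronic energy, unless something else is named; a barrier is counted from the minimum at the reactant end of the path. By bond order is meant the Wiberg bond order in the IAO basis.

Along the path, the atoms to watch are C1 and C7, the two ends of the breaking bond. 27% into the stretch of the path in which the bonds change, the electronic energy at B3LYP-D3(BJ)/def2-SVP in the gas phase stands at 24.4 kcal/mol above the minimum at the reactant end of the path; C7-C1 is 1.95 Å long (bond order 0.75).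

The next place to look is the top of the path. The transition state lies at 45% of the stretch of the path in which the bonds change. The same two atoms give the geometry there: 45% into the stretch of the path in which the bonds change, the electronic energy at B3LYP-D3(BJ)/def2-SVP in the gas phase stands at 29.4 kcal/mol above the minimum at the reactant end of the path; C7-C1 is 2.14 Å long (bond order 0.51). The climb comes out as a 29.4 kcal/mol barrier in electronic energy above the minimum at the reactant end of the path at B3LYP-D3(BJ)/def2-SVP in the gas phase. Beside it stands a 33.5 kcal/mol barrier in electronic energy above the minimum at the reactant end of the path at ωB97M-V/def2-TZVP//B3LYP-D3(BJ)/def2-SVP in the gas phase.

What of the position of this saddle point among the bond changes? Judged by how far the bond changes have come, the transition state is central. For the breaking bond itself, C7-C1 reaches half of its change at 44% of the stretch of the path in which the bonds change. Is there a second top, or an intermediate, on the way? The path has a single stage.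

Beyond the top, the eye returns to C1 and C7. 98% into the stretch of the path in which the bonds change, the electronic energy at B3LYP-D3(BJ)/def2-SVP in the gas phase stands at 13.1 kcal/mol above the minimum at the reactant end of the path; C7-C1 is 2.57 Å long (bond order 0.12). The point at 98% of that stretch is not the path's end: its energy stands 12.8 kcal/mol above the minimum at the product end of the path. Between the ring and the chain, the calculation gives a reaction energy of 0.3 kcal/mol in electronic energy between the minima at the two ends of the path at B3LYP-D3(BJ)/def2-SVP in the gas phase.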